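The reacting carbons carry their atom labels in the reaction `c1cncc([C:2]2=[CH:6][CH2:1]C[CH2:3]2)c1>>c1cncc([C:2]2=[CH:3]C[CH:1]=[CH:6]2)c1.[H][H]`, and each departing hydrogen is named after the carbon it starts on: H3-H1 forms, H3-C3 breaks, and C1-H1 breaks.

The step drawn here, read from left to right, is a loss of dihydrogen from a five-membered ring (a 1,4-elimination across the ring).

What is the reactant? It is a cyclopentene with one substituent, `[CH:6]1=[C:2](c2cccnc2)[CH2:3]C[CH2:1]1`. Five carbons make up its ring: C2, C6, C1, C3 and one unlabelled methylene carbon that links C1 to C3. The ring's double bond is C2-C6.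

What sits at the reacting atoms? C2 bears a pyridine ring, joined through the ring carbon meta to the ring nitrogen, and has no hydrogen. C6 bears one hydrogen. C1 and C3 are both methylene carbons: C1 bears H1 and one unnamed hydrogen, and C3 bears H3 and one unnamed hydrogen. C1 is bonded to C6 and C3 is bonded to C2, which places the two departing hydrogens on the ring carbons at either end of the C2-C6 unit. No atom on either side of the reaction carries a formal charge.

What happens to the bonds between the ring carbons? C3-C2 rises to a double bond. C6-C1 rises to a double bond. C2-C6 drops to a single bond. The ring keeps its five atoms.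

What comes out? Two molecules leave the step: dihydrogen, made of H3 and H1, and `[CH:1]1=[CH:6][C:2](c2cccnc2)=[CH:3]C1`, a cyclopentadiene with new double bonds at C3-C2 and C6-C1, in which C1 and C3 now bear one hydrogen each.

Barriers from the reactant at its lowest located minimum, in electronic energy, in the gas phase, on geometries optimised at B3LYP-D3(BJ)/def2-SVP. 61.2 kcal/mol at B3LYP-D3(BJ)/def2-SVP, 61.4 kcal/mol at B3LYP-D3(BJ)/def2-TZVP: this step's barrier moves by +0.2 kcal/mol between the two. The 149 steps of its class computed alike show +0.9 kcal/mol in the median for that change, eight of ten between +0.3 kcal/mol and +1.7 kcal/mol: this step lies under the lower end of that span. The barrier at B3LYP-D3(BJ)/def2-SVP with the class's median added came within 0.8 kcal/mol of the barrier at B3LYP-D3(BJ)/def2-TZVP in eight of ten or more of these steps: allow for as much on a next step of the class. Tried on this step: 62.1 kcal/mol expected, 61.4 kcal/mol found at B3LYP-D3(BJ)/def2-TZVP: off by 0.7 kcal/mol, inside the allowance.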